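The reactant side is a single open chain: an imine carbon bearing a primary amide group and joined to a tetrasubstituted alkene, whose two carbons each carry a methyl group and whose outer carbon also holds an amino group.

`[H]/N=[C:1]([C:2](N)=O)/[C:5](C)=[C:8](\C)N>>C[C:5](=[C:1]=N)[C:8](C)(N)[C:2](N)=O`

On the product side the amide group stands on the carbon that holds the amino group. As drawn, C2-C8 forms and C2-C1 breaks, and the reacting atoms make a ring of four atoms at the transition state.

The Wiberg bond orders (IAO basis, at B3LYP-D3(BJ)/def2-SVP) of the bonds that change, each at the reactant end of the path, at the transition state and at the product end: C2-C8 0.00, 0.30, 0.90; C2-C1 0.92, 0.42, 0.00; C1-C5 1.05, 1.55, 1.75; C5-C8 1.64, 1.09, 0.95.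

C2-C1 is the link between the amide carbonyl carbon and the imine carbon, and C2-C8 is the link from that carbonyl carbon to the amino-bearing carbon; among the bonds that form or break the one furthest along at the transition state is C2-C1, which breaks, at 55% of its change in bond order; the one least far along is C2-C8, which forms, at 33%.

The synchronicity at the transition state is 0.74: it is counted only over the bonds that form or break (C2-C8 and C2-C1), not over those that only change their order, and 1 would mean that all of them have gone through the same share of their change in bond order.

The transition state has a single imaginary frequency of 647i cm-1; of the stretching of the two forming and breaking bonds in that mode C2-C1 makes up the largest share, 71%.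

Again reactant end, transition state, product end of the path: the labelled atoms' IAO charges, at B3LYP-D3(BJ)/def2-SVP, in e: C2 0.39, 0.29, 0.40; C1 0.11, 0.15, 0.17; C5 -0.12, -0.15, -0.14; C8 0.13, 0.19, 0.11.

C2 is the carbonyl carbon of the migrating amide group, bonded to its own oxygen and nitrogen throughout, and C2 is more negative at the transition state than at either end of the path: by 0.10 e than at the reactant end, by 0.11 e than at the product end.

The Wiberg orders of an atom's own changing bonds, summed at the reactant end of the path, then at the transition state, then at the product end: C2 (C2-C8 and C2-C1): 0.92, 0.72, 0.90, with its lowest value at the transition state.

Of every 100 labelled atoms, in the steps computed for this set as this one was, that have two or more changing bonds and are more negative at the transition state than at either end of the path, the sum of these bonds' orders is lowest at the transition state, by 0.10 or more against both ends, in 95, neither lowest nor highest by that much in 5, and highest in 0; C2 is one of the 95 with the lowest sum at the transition state.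

For this transfer of the amide group from the imine carbon to the amino-bearing carbon the calculation gives a 74.3 kcal/mol barrier in electronic energy above the minimum at the reactant end of the path at ωB97M-V/def2-TZVP//B3LYP-D3(BJ)/def2-SVP in the gas phase.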